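What does this nitrile oxide do with this alkyne, and how high is the barrier on the way?

Take the reaction as drawn, `Fc1ccc([C:9]#[N+:6][O-:2])cc1.CO[C:1]#[C:4]C>>CO[c:1]1[c:9](-c2ccc(F)cc2)[n:6][o:2][c:4]1C`, and begin with the groups on the reacting atoms. On the left stands the nitrile oxide. C9 carries a phenyl ring with a fluorine at the position opposite, C9 is triply bonded to N6, and N6 is joined to O2. As drawn, N6 bears a formal plus charge and O2 a formal minus charge, and the two ends of this three-atom chain are C9 and O2. The partner is an alkyne whose two carbons carry different groups: C1 bears a methoxy group and C4 bears a methyl group.

Now read the product and see which end has met which. C9 is bonded to C1, and O2 is bonded to C4. The carbon with the fluorophenyl group therefore stands next to the carbon with the methoxy group, and the oxygen stands next to the carbon with the methyl group. Walk around the product and the five ring atoms run C1, C9, N6, O2, C4 and back to C1. Two bonds form in this step, C9-C1 and O2-C4. C9-N6 and C1-C4 are triple bonds in the reactants and ring bonds in the product. No hydrogen moves and no atom leaves: everything on the left is found again on the right. At the saddle point the reacting atoms form a ring of five atoms, and your question about the height concerns that one structure.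

Energies are electronic, at B3LYP-D3(BJ)/def2-SVP; the barrier is counted from the complex of the two partners; each number in a solvent rests on single points at the gas-phase geometries and is set against the gas phase; 0.5 kcal/mol or less counts as about the same. The calculation gives this step a barrier of 18.7 kcal/mol in the gas phase. The methoxy oxygen stays bonded to C1 and takes no part in the bonds that change. In acetonitrile the conductor-like model raises the barrier by 1.1 kcal/mol and SMD raises it by 1.1 kcal/mol. The methyl group also stays on C4 as drawn on both sides of the reaction. In toluene the conductor-like model raises the barrier by 0.6 kcal/mol and SMD raises it by 0.8 kcal/mol. The fluorine also stays on its phenyl ring throughout the step. Between the two solvents in the conductor-like model the barrier differs by 0.5 kcal/mol, which counts as about the same. By charge is meant the IAO charge. The labelled atoms are C9, N6 and O2 of the three-atom chain and C1 and C4 of the alkyne; at them C9-C1 and O2-C4 form, and the bonds N6-O2, C9-N6 and C1-C4 change their order. The labelled atoms bear 0.18 e less charge, whatever its sign, at the transition state than at the reactant end of the path. Of every 100 steps computed alike whose labelled atoms bear over 0.10 e less charge, signs aside, at the transition state, acetonitrile in the conductor-like model lowers the barrier in 31, leaves it about the same in 36 and raises it in 33: this step is one of the 33 with the higher barrier; in SMD acetonitrile raises this step's barrier.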